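In `C[S@:9](=O)[O:8][CH2:2][C:5](Br)=[CH2:3]>>C[S@@:9](=O)([CH2:3][C:5](Br)=[CH2:2])=[O:8]`, C3-S9 has to be made and C2-O8 has to be broken. The step drawn here, read from left to right, is a [2,3] rearrangement of an allyl sulfinate to an allyl sulfone. The reactant has S9 bonded to a methyl group, to an unlabelled oxygen by a double bond and to O8 by a single bond; O8 is joined to the methylene carbon C2, which is attached to C5. C5 bears bromine and is doubly bonded to the terminal methylene carbon C3. In the product, S9 is bonded to the methyl group, the unlabelled oxygen, O8 and C3. O8-S9 rises to a double bond, C3-C5 drops to a single bond, and C5-C2 rises to a double bond, with C2 as the terminal methylene carbon. At the saddle point the reacting atoms form a ring of five atoms. Nothing was optimised in a solvent model: the gas-phase geometries are kept, and the energy in such a model is computed on them as they are; one level serves throughout, B3LYP-D3(BJ)/def2-SVP, and the energies are electronic; the zero of every barrier is the reactant at its lowest located minimum. This step's barrier is 34.0 kcal/mol in a conductor-like polarizable continuum model of acetonitrile and 34.3 kcal/mol in the SMD (solvation model based on density) continuum model of acetonitrile; that makes a shift of +0.3 kcal/mol. Looking at all 96 counted steps of this class, a median shift of +0.5 kcal/mol is found, and a span of +0.3 kcal/mol to +0.9 kcal/mol for eight of ten; this step belongs to those counted and lies at the lower edge of that span. Should a further step of the class come up, the barrier in the conductor-like model of acetonitrile plus 0.5 kcal/mol serves as the estimate of the one in the SMD model of acetonitrile, the margin being 0.4 kcal/mol, the farthest that the span runs from its median; that margin is on the change of model alone; at 0.4 kcal/mol the margin is over half of the median's 0.5 kcal/mol: the rule says which way the barrier shifts rather than how far. Carried out on this step, the rule gives 34.0 kcal/mol plus 0.5 kcal/mol, that is 34.5 kcal/mol; computed in the SMD model of acetonitrile, the barrier is 34.3 kcal/mol, a distance of 0.2 kcal/mol, inside the margin; without the 0.5 kcal/mol of the rule the gap is 0.3 kcal/mol.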